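A: Start from the drawing, `CO[C:6]1([C:3]#N)[NH:5][CH:8]1N`. C6, N5 and C8 make a ring of three atoms. C6 carries a methoxy group and the cyano group whose carbon is C3. C8 carries an amino group and one hydrogen, and N5 carries a hydrogen.

B: And the product?

A: `[H]/[N:5]=[C:6](/OC)[CH:8](N)[C:3]#N`. The ring is open. C8-N5 breaks, C6-C3 breaks and C8-C3 forms, so the cyano group ends on C8 beside the amino group. C6-N5 rises to a double bond, with the methoxy group still on C6.

B: Two bonds break and one forms. What would somebody say who had only these drawings?

A: The forecaster reasoned that C8-N5 would give way heterolytically at the start, leaving positive character on C8. It reasoned that the lone pair of the amino group would steady that carbon. The negative charge left on N5 was expected to flow into a growing double bond to C6, with the methoxy oxygen helping. The small ring was expected to add its own push toward opening.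

B: And the cyano group?

A: The forecaster thought that it would move with its bonding pair only once C8 had become poor in electrons. So it expected C8-N5 to change before C8-C3, and it expected a path in two stages, opening and then migration, over one saddle point.

B: Where did it put that saddle point?

A: The forecaster argued that the ring bond would be partly broken there while the migrating group would scarcely have moved, so the transition state should be central. For the height, the forecaster judged that ring opening and the amino group would help, but that the shift of the cyano group would cost energy.

B: Then walk the path. What conventions apply?

A: For the energies, the level is B3LYP-D3(BJ)/def2-SVP in the gas phase and the energies are given in electronic energy, unless something else is named; a barrier is counted from the minimum at the reactant end of the path. For the bonds, the bond orders are of Wiberg's kind, in the IAO basis.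

B: Where do the three changing bonds stand near the reactant end?

A: Look at the ring bond from C8 to N5 and at the gap between C8 and C3: at 1% of the stretch of the path in which the bonds change the electronic energy at B3LYP-D3(BJ)/def2-SVP in the gas phase is 13.2 kcal/mol above the minimum at the reactant end of the path, with C8-C3 at 2.40 Å (bond order 0.02), C6-C3 at 1.46 Å (0.99), C8-N5 at 1.67 Å (0.80).

B: Next I would look for the top. Where is it?

A: By the calculation, the transition state comes at 47% of the stretch of the path in which the bonds change. As to its position, the blind forecast that the transition state would be central holds: judged by how far the bond changes have come, the transition state is central.

B: How high is it?

A: The climb ends in a barrier in electronic energy above the minimum at the reactant end of the path at B3LYP-D3(BJ)/def2-SVP in the gas phase that comes to 45.0 kcal/mol. On the same geometries, the second level gives a barrier in electronic energy above the minimum at the reactant end of the path at ωB97M-V/def2-TZVP//B3LYP-D3(BJ)/def2-SVP in the gas phase that comes to 47.7 kcal/mol.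

B: And the estimate of the height?

A: The blind forecast of 28.0 kcal/mol for the barrier in electronic energy above the minimum at the reactant end of the path at B3LYP-D3(BJ)/def2-SVP in the gas phase was 17.0 kcal/mol too low.

B: Now the sequence of ring opening and arrival of the cyano carbon at C8.

A: Two marks along the way locate them: C8-N5 is half changed at 28% of the stretch of the path in which the bonds change, and C8-C3 is half changed at 83% of that stretch. Turning to the sequence, the blind forecast that C8-N5 would change before C8-C3 along the path holds: along the path C8-C3 lags behind C8-N5.

B: Does the departure of the cyano group from C6 have a mark too?

A: Yes: C6-C3 is half changed at 45% of the stretch of the path in which the bonds change. That is just before the transition state, so at the saddle point the cyano group has gone further in leaving C6 than the forecaster expected.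

B: What about the overall form of the path?

A: On that point, the blind forecast that the path would run in two stages does not hold: the path runs in one stage.

B: Finish at the product end. What does C8 hold there?

A: Look at the new link from C8 to the cyano carbon and at the two old contacts: at 99% of the stretch of the path in which the bonds change the electronic energy at B3LYP-D3(BJ)/def2-SVP in the gas phase is 3.2 kcal/mol below the minimum at the reactant end of the path, with C8-C3 at 1.69 Å (bond order 0.85), C6-C3 at 2.41 Å (0.02), C8-N5 at 2.49 Å (0.04).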